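The question: what barrier and what reaction energy does the calculation give for `Cl[C:1]#[N+:5][O-:3].CCOC(=O)[C:7]#[CH:8]>>CCOC(=O)[c:7]1[c:1](Cl)[n:5][o:3][cH:8]1` at each of three levels of theory, and how far do the barriers differ from level to level?

Two bonds have to be made, C1-C7 and O3-C8, and the drawing shows no bond that breaks outright. On the left, C1 carries the chlorine and is joined to N5 by a triple bond, while N5 carries O3; N5 bears the positive formal charge and O3 the negative one. In the other molecule, C7 carries the ester group and is joined by a triple bond to C8, the carbon that bears hydrogen. The three-atom chain C1, N5, O3 therefore offers both of its ends to the two-atom unit C7, C8. C1 is joined to C7 and O3 to C8, so a ring of five atoms closes: C1, N5, O3, C8 and C7. On the right, C1-N5 and C7-C8 stand as bonds of that ring, each of them drawn triple on the left.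

As drawn, from left to right, this step is a 1,3-dipolar cycloaddition of a nitrile oxide to an alkyne.

The saddle point and the minima on both sides were optimised at B3LYP-D3(BJ)/def2-SVP, and every other level is a single point on those structures. At the saddle point the reacting atoms form a ring of five atoms.

How high does this saddle point stand, and what energy separates the two sides of the step? Unless something else is named, an energy here is an electronic energy at B3LYP-D3(BJ)/def2-SVP in the gas phase and a barrier is counted from the separated molecules. The calculation finds a 3.7 kcal/mol barrier in electronic energy above the separated molecules at B3LYP-D3(BJ)/def2-SVP in the gas phase. For the whole step there is a reaction energy that comes to -95.2 kcal/mol in electronic energy between the separate, relaxed molecules of the two sides at B3LYP-D3(BJ)/def2-SVP in the gas phase.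

What do the other two levels make of these very structures, and how large is the shift in each case? Take PBE0-D3(BJ)/def2-TZVP next. Here the saddle point carries a 6.4 kcal/mol barrier in electronic energy above the separated molecules at PBE0-D3(BJ)/def2-TZVP//B3LYP-D3(BJ)/def2-SVP in the gas phase. The two sides are separated by a reaction energy that comes to -99.1 kcal/mol in electronic energy between the separate, relaxed molecules of the two sides at PBE0-D3(BJ)/def2-TZVP//B3LYP-D3(BJ)/def2-SVP in the gas phase. Set against B3LYP-D3(BJ)/def2-SVP, PBE0-D3(BJ)/def2-TZVP//B3LYP-D3(BJ)/def2-SVP raises the barrier, counted from the separated molecules, by 2.7 kcal/mol; both barriers are in electronic energy in the gas phase.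

That leaves M06-2X/def2-TZVP, applied to the same saddle point and the same minima. The single points give an 11.4 kcal/mol barrier in electronic energy above the separated molecules at M06-2X/def2-TZVP//B3LYP-D3(BJ)/def2-SVP in the gas phase. Across the step stands a reaction energy that comes to -94.4 kcal/mol in electronic energy between the separate, relaxed molecules of the two sides at M06-2X/def2-TZVP//B3LYP-D3(BJ)/def2-SVP in the gas phase. Set against B3LYP-D3(BJ)/def2-SVP, M06-2X/def2-TZVP//B3LYP-D3(BJ)/def2-SVP raises the barrier, counted from the separated molecules, by 7.7 kcal/mol; both barriers are in electronic energy in the gas phase.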